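In `C[C:4](=[O:5])[CH2:2][B:7](Cl)Cl>>C[C:4]([O:5][B:7](Cl)Cl)=[CH2:2]`, B7-O5 has to be made and B7-C2 has to be broken. The step drawn here, read from left to right, is a 1,3-shift of boron from carbon to oxygen in an alpha-boryl ketone.

What does the reactant hold? The molecule `C[C:4](=[O:5])[CH2:2][B:7](Cl)Cl` has a chain of three carbons: a methyl group, the carbonyl carbon C4 and the methylene carbon C2. C4 bears the methyl group, C2 and, by a double bond, O5. C2 bears two hydrogens, C4 and B7. B7 bears two chlorine atoms and C2, which makes three bonds at boron. O5 has C4 as its one neighbour.

How are the two ends of the shift linked? The path from B7 to O5 runs through C2 and C4, and it spans three bonds. These four atoms carry every change in the step.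

What is new in the product? The molecule `[CH2:2]=[C:4](C)[O:5][B:7](Cl)Cl` has the new bond B7-O5. C2-C4 rises to a double bond, and C4-O5 drops to a single bond. C2 is now a methylene end with no boron on it, and O5 links C4 to B7.

What stays as it was? The methyl group remains on C4, and the two chlorine atoms remain on B7, which again has three bonds. Each side of the arrow is one neutral molecule with the same atoms, and no atom carries a formal charge in either structure.

On geometries from B3LYP-D3(BJ)/def2-SVP throughout: electronic energies in the gas phase, with barriers from the reactant at its lowest located minimum. At B3LYP-D3(BJ)/def2-SVP this step's barrier is 13.3 kcal/mol, at B3LYP-D3(BJ)/def2-TZVP 14.9 kcal/mol: a move by +1.6 kcal/mol. The class's own record, 41 steps computed alike: a median move of +1.4 kcal/mol, eight of ten from +0.7 kcal/mol to +1.7 kcal/mol: this step lies inside that span. A next step of this class computed alike: its barrier at B3LYP-D3(BJ)/def2-SVP plus the class's median, give or take 0.7 kcal/mol, is what to expect at B3LYP-D3(BJ)/def2-TZVP: it held in eight of ten or more of these steps. This step's own sum, 14.7 kcal/mol, misses its barrier at B3LYP-D3(BJ)/def2-TZVP by 0.2 kcal/mol: within the allowance; with nothing added the two barriers lie 1.6 kcal/mol apart; this step is itself among the 41 steps counted.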